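The question asks which bonds change in the step `C/[CH:5]=[CH:8]/Cl.FC(F)(F)[C:10](=[O:9])[O:2][OH:4]>>C[C@@H:5]1[C@@H:8](Cl)[O:4]1.FC(F)(F)[C:10]([OH:9])=[O:2]` and how high its barrier is.

Three bonds have to be made, C5-O4, C8-O4 and H4-O9, and two have to be broken, O4-H4 and O4-O2. Three further bonds change order as drawn: C5-C8 drops to a single bond, C10-O9 drops to a single bond, and O2-C10 rises to a double bond.

The alkene `C/[CH:5]=[CH:8]/Cl` carries a methyl group on C5 and a chlorine on C8. The peroxy acid `[O:9]=[C:10]([O:2][OH:4])C(F)(F)F` has the chain C10, O2, O4, H4, with O9 as the carbonyl oxygen on C10 and a trifluoromethyl group on the same carbon.

Start with O4. As drawn it is bonded to O2 and H4; in the epoxide `C[C@H:5]1[O:4][C@@H:8]1Cl` it is bonded to C5 and C8, so this one oxygen leaves the peroxy group and bridges the two alkene carbons. The product has a three-membered ring of C5, C8 and O4, with the methyl group still on C5 and the chlorine still on C8.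

Now take H4. It leaves O4 and ends on O9, the carbonyl oxygen of the same molecule, so it stays within the partner that brought it. In the acid `[O:2]=[C:10]([OH:9])C(F)(F)F`, the former H4 is bonded to O9, and O2, which had two single bonds, is doubly bonded to C10. The two oxygens on C10 have thus traded roles: the carbonyl oxygen has become the hydroxyl oxygen, and the oxygen of the peroxide link has become the carbonyl oxygen. The trifluoromethyl group is bonded to C10 on both sides of the arrow and takes part in none of the bond changes.

All of these changes belong to the same step, and what remains is the height of its barrier.

No structure was relaxed in a solvent: each number there rests on single points at the gas-phase geometries and is set against the gas phase; energies are electronic, at B3LYP-D3(BJ)/def2-SVP, the barrier counted from the complex of the two partners; 0.5 kcal/mol or less counts as about the same. For this step the calculation finds a barrier of 15.3 kcal/mol in the gas phase. Acetonitrile lowers the barrier by 3.3 kcal/mol in the conductor-like model and lowers it by 2.9 kcal/mol in SMD. Toluene lowers the barrier by 1.7 kcal/mol in the conductor-like model and lowers it by 1.4 kcal/mol in SMD. Acetonitrile leaves the barrier 1.6 kcal/mol below where toluene leaves it, both in the conductor-like model. The charges are IAO charges. The named atoms are C5 and C8 of the alkene and C10, O2, O4, O9 and H4 of the peroxy acid; at them C5-O4, C8-O4 and H4-O9 form, O4-H4 and O4-O2 break, C5-C8 and C10-O9 drop to single bonds, and O2-C10 rises to a double bond. At the transition state the named atoms bear about as much charge, signs aside, as at the reactant end of the path. Of every 100 steps computed alike whose named atoms bear about as much charge, signs aside, at the transition state, acetonitrile in the conductor-like model lowers the barrier in 47, leaves it about the same in 35 and raises it in 18: this step is one of the 47 with the lower barrier; in SMD acetonitrile lowers this step's barrier.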